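What path does the step `C[C:6](=[O:7])[C:9](c1cccnc1)=[C:5]=[O:3].CO[C:8]#[CH:2]>>CO[c:8]1[c:5](=[O:3])[c:9](-c2cccnc2)[c:6](C)[o:7][cH:2]1` take, and how high is its barrier?

The ketene carbon C5 is double-bonded to O3 and to C9. C9 carries the pyridine ring and is joined to C6, which bears the methyl group and the ketone oxygen O7. In the alkyne, C8 carries the methoxy group and C2 carries the hydrogen. The bonds that form are O7-C2 and C5-C8. The ring of the drawn product has six atoms, one of them oxygen. C6-C9 rises to a double bond. O7-C6 drops to a single bond. C9-C5 drops to a single bond, and C8-C2 drops from a triple to a double bond. On the product side, C5 keeps O3, C8 keeps the methoxy group, C2 keeps its hydrogen, C9 keeps the pyridine ring and C6 keeps the methyl group.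

The step drawn here, read from left to right, is a [4+2] cycloaddition of an alpha-oxoketene with an alkyne to a 4H-pyran-4-one.

The forecaster reasoned that C5 would be the most electrophilic site of the ketene. The methoxy oxygen was thought to push electron density onto C2. The forecaster expected C5-C8 to change before O7-C2 because the orbital on C5 would be the dominant acceptor lobe. The forecaster reasoned that no intermediate would appear, and that the path would pass through one transition state in one stage. The forecaster pictured that transition state as central, midway along the path. The forecaster argued that pairing C5 with C8 and O7 with C2 would leave the polar ends imperfectly matched. The barrier should be raised by that imperfect match and by the stiffness of an alkyne.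

Barriers are counted from the complex of the two partners; unless something else is named they are given in electronic energy, in the gas phase, at B3LYP-D3(BJ)/def2-SVP. The charges are IAO charges and the bond orders are of Wiberg's kind, in the IAO basis.

The atoms to watch on the path are C5, C8, O7 and C2. At 24% of the stretch of the path in which the bonds change the electronic energy at B3LYP-D3(BJ)/def2-SVP in the gas phase is 23.4 kcal/mol above the complex of the two partners, with O7-C2 at 2.27 Å (bond order 0.12), C5-C8 at 2.14 Å (0.24).

Where does the transition state lie? The transition state lies at 32% of the stretch of the path in which the bonds change. The blind forecast that the transition state would be central does not hold: judged by how far the bond changes have come, the transition state is early.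

How high is the saddle point? The calculation gives a 24.4 kcal/mol barrier in electronic energy above the complex of the two partners at B3LYP-D3(BJ)/def2-SVP in the gas phase. Beside it stands a 29.8 kcal/mol barrier in electronic energy above the complex of the two partners at ωB97M-V/def2-TZVP//B3LYP-D3(BJ)/def2-SVP in the gas phase. For the height of the climb, the blind forecast of 22.0 kcal/mol for the barrier in electronic energy above the complex of the two partners at B3LYP-D3(BJ)/def2-SVP in the gas phase lies 2.4 kcal/mol under the calculated value.

Do C5-C8 and O7-C2 change together or one after the other? At the transition state, C5-C8 is further along than O7-C2. C5-C8 is half changed at 41% of the stretch of the path in which the bonds change, and O7-C2 is half changed at 53% of that stretch. The blind forecast that C5-C8 would change before O7-C2 along the path has the numbers leaning its way: they put C5-C8 ahead, though not by enough on every measure for a firm call. As to the shape of the path, the forecast that the path would run in one stage holds: the path runs in one stage.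

The same two bonds, O7-C2 and C5-C8, come up once more. At 97% of the stretch of the path in which the bonds change the electronic energy at B3LYP-D3(BJ)/def2-SVP in the gas phase is 30.8 kcal/mol below the complex of the two partners, with O7-C2 at 1.42 Å (bond order 1.00), C5-C8 at 1.49 Å (0.96).

The point at 97% of that stretch is not the path's end: its energy stands 32.0 kcal/mol above the minimum at the product end of the path. The step has a -62.8 kcal/mol reaction energy in electronic energy between the minima at the two ends of the path at B3LYP-D3(BJ)/def2-SVP in the gas phase.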